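`[Pd+:4]<-1([C@H:1]([CH2:6]c2cccc(Cl)c2NC(Cn2cc(nc2C)[N+]([O-])=O)=O)C(OC)=O)<-[N:5](=C(C)\C(C)=[N:3]1\c1c(cccc1C)C)/c1c(C)cccc1C`

Start with the organic partner, an alkyl chain held on palladium through C1. C1 carries a methyl ester, and its neighbour C6 carries H6, a second hydrogen and an aryl ring. That ring bears a chlorine beside an amide nitrogen, and the amide leads through a methylene group to an imidazole ring with a methyl group and a nitro group. Here is the step: `[Pd+:4]<-1([C@H:1]([CH2:6]c2cccc(Cl)c2NC(Cn2cc(nc2C)[N+]([O-])=O)=O)C(OC)=O)<-[N:5](=C(C)\C(C)=[N:3]1\c1c(cccc1C)C)/c1c(C)cccc1C>>[PdH+:4]<-1<-2(<-[N:5](=C(\C(C)=[N:3]2\c2c(cccc2C)C)C)/c2c(C)cccc2C)<-[CH:6](c2cccc(Cl)c2NC(Cn2cc([N+]([O-])=O)nc2C)=O)=[CH:1]1C(=O)OC` The step is a beta-hydride elimination at cationic palladium. What sits on the metal? In the starting complex Pd4 carries a diaryl diimine. Its atoms N3 and N5 both sit on Pd4, and each nitrogen carries an aryl ring with a pair of methyl groups. Behind both geometries and energies stands OrbMol v2, a neural network potential. How do you read the drawing? Arrows in the drawing mark atoms through which ligands lend electrons to the metal, and neighbouring carbons with arrows are held side-on as one unit. Which atoms move? In the drawing Pd4-H6 forms while C6-H6 breaks; C6 joins Pd4 as part of the bound alkene. What does the drawing leave open? The drawing omits it, but at the start H6 and C6 are already held by Pd4, an agostic contact. And the charge? The complex carries one positive charge, and the counterion was left out. Where do the atoms lie around the metal? On Pd4, C1 lies opposite N5 at the start and the former H6 opposite N3 at the end; forms with the ligands rearranged were left out. How do the ester and the aryl ring lie in the product? The bound alkene ends with its two groups on one side of the double bond.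

Now the shape, and follow the hydrogen first. C6-H6 moves from 1.17 Å at the outset to 1.88 Å at the top; at the top Pd4-H6 is 1.52 Å, at the finish 1.50 Å. Then take the carbons. At the outset Pd4-C6 is 2.34 Å, at the top 2.23 Å; at the top Pd4-C1 measures 2.11 Å; it is 1.99 Å at the outset and 2.16 Å at the finish. What of the bond between them? C1-C6 is 1.40 Å at the top, against 1.50 Å at the outset and 1.38 Å at the finish. And the diimine? At the outset Pd4-N3 is 2.04 Å, at the top 2.15 Å, at the finish 2.18 Å; Pd4-N5 comes to 2.12 Å at the top, against 2.18 Å at the outset and 2.08 Å at the finish.

Now turn to the energies. OrbMol v2 imitates ωB97M-V/def2-TZVPD; a small network trained at this level on like steps corrected its electronic energies. What do the numbers count from? Numbers mean gas-phase electronic energy, measured from the starting minimum. How far must you climb? You pass a saddle point 10.0 kcal/mol above the start. One starting conformer stands behind the barrier. And where do you finish? The second minimum sits 8.4 kcal/mol above the first. How far can you trust these numbers? In one direction, forward or back, the barrier is near the error of the method. What else must you keep in mind? Zero-point energy is left out of the electronic energies, while a hydrogen moves in this step.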